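Which bonds change in the reaction `CC(=O)[C:6]#[N+:8][O-:4].CC[C:2]#[CH:3]>>CC[c:2]1[o:4][n:8][c:6](C(C)=O)[cH:3]1`, and how high is the barrier of this step?

In the nitrile oxide `CC(=O)[C:6]#[N+:8][O-:4]`, an acetyl group sits on C6, and a triple bond joins C6 to N8. N8 bears the formal positive charge and is bonded to O4, which ends the chain and bears the formal negative charge. The reacting part of this molecule is thus the three-atom chain C6, N8, O4, with the acetyl group right next to one end and no group on the other. In the alkyne `CC[C:2]#[CH:3]`, an ethyl group sits on C2, a single hydrogen sits on C3, and a triple bond joins C2 to C3.

The chain has two ends, C6 and O4, and the triple bond has two carbons, so each end of the chain has a carbon to bond to. The product `CC[c:2]1[o:4][n:8][c:6](C(C)=O)[cH:3]1` shows which end goes where: O4 is bonded to C2, the carbon with the ethyl group, and C6 is bonded to C3, the carbon with the hydrogen. The drawn product is a ring of five atoms, running C2, O4, N8, C6, C3 and back to C2. It carries the ethyl group on C2 and the acetyl group on C6, and C3 keeps its hydrogen. Every atom of both reactants stands in the product. C6-C3 forms and O4-C2 forms, and these are the two new bonds of the step. With the ring drawn in alternating bonds, C6-N8 drops to a double bond and C3-C2 drops to a double bond. At the saddle point the reacting atoms form a ring of five atoms. The height of the barrier to that saddle point is a matter for the calculation.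

Each number in a solvent rests on single points at the gas-phase geometries, in electronic energy at B3LYP-D3(BJ)/def2-SVP, and is set against the gas phase; the barrier is counted from the complex of the two partners; up to 0.5 kcal/mol counts as about the same. For this ring closure the calculation finds a barrier of 11.6 kcal/mol in the gas phase. In the conductor-like model acetonitrile raises the barrier by 0.8 kcal/mol and toluene raises it by 0.4 kcal/mol: the second counts as about the same as in the gas phase. In SMD acetonitrile raises the barrier by 1.1 kcal/mol and toluene raises it by 0.7 kcal/mol. Which of the two continuum models is used, the conductor-like one or SMD, moves the barrier by no more than 0.5 kcal/mol for either solvent. By charge is meant the IAO charge. The labelled atoms are C6, N8 and O4 of the three-atom chain and C2 and C3 of the triple bond, and at them C6-C3 forms, O4-C2 forms, C6-N8 drops to a double bond and C3-C2 drops to a double bond. At the transition state the labelled atoms bear 0.21 e less charge, signs aside, than at the reactant end of the path. In every 100 steps computed alike whose labelled atoms bear over 0.10 e less charge, signs aside, at the transition state, acetonitrile in the conductor-like model lowers the barrier in 31, raises it in 33 and leaves it about the same in 36: this step belongs to the 33 with the higher barrier; in SMD acetonitrile raises this step's barrier.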